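Which bonds change between the labelled atoms of this step, and how high is its barrier? In the ring of `O=c1o[cH:8][cH:7][cH:3][cH:5]1`, C8 is bonded to the ring oxygen and C5 to the carbonyl carbon of the lactone; C7 and C3 lie between them, and each of these four carbons bears one hydrogen. In the anhydride ring of `O=C1C[C:4](=[CH2:6])C(=O)O1`, C4 is bonded to a ring methylene carbon and to one of the two carbonyl carbons. It also carries the exocyclic double bond to C6, a methylene end with two hydrogens and no other substituent. The step as drawn is `O=c1o[cH:8][cH:7][cH:3][cH:5]1.O=C1C[C:4](=[CH2:6])C(=O)O1>>O=C1C[C@@:4]2(C(=O)O1)[C@H:5]1C(=O)O[C@H:8]([CH:7]=[CH:3]1)[CH2:6]2`. The step drawn here, read from left to right, is a Diels-Alder reaction of a 2-pyrone with an alkene. Written with alternating bonds, the pyrone ring has double bonds at C5-C3 and C7-C8 and a single bond at C3-C7. Two bonds form, both between carbons. C5-C4 joins the ring carbon beside the carbonyl group to the substituted alkene carbon. C8-C6 joins the ring carbon beside the ring oxygen to the methylene end. C4-C6 drops to a single bond. C5-C3 drops to a single bond, and C7-C8 drops to a single bond. C3-C7 rises to a double bond. No bond breaks. The product `O=C1C[C@@:4]2([CH2:6][C@H:8]3[CH:7]=[CH:3][C@@H:5]2C(=O)O3)C(=O)O1` contains a new six-membered carbon ring. That ring runs through C4, C5, C3, C7, C8 and C6, and the lactone carbonyl carbon and ring oxygen bridge it between C5 and C8. C4 is now a spiro centre shared with the intact anhydride ring, and C5 and C8 are stereocentres that each keep one hydrogen. Counted from the separated molecules: electronic energies, gas phase, geometries from B3LYP-D3(BJ)/def2-SVP throughout. +5.6 kcal/mol: by so much this step's barrier moves from B3LYP-D3(BJ)/def2-SVP, 10.6 kcal/mol, to ωB97M-V/def2-TZVP, 16.2 kcal/mol. In its class, 36 steps computed alike, the same change comes to +4.8 kcal/mol in the median and to between +3.9 kcal/mol and +6.6 kcal/mol in eight of ten: this step lies inside that span. What to allow for on a next step of this class computed alike: 1.8 kcal/mol around the barrier at B3LYP-D3(BJ)/def2-SVP with the class's median added, as in eight of ten or more of these steps. This step's own sum, 15.4 kcal/mol, misses its barrier at ωB97M-V/def2-TZVP by 0.8 kcal/mol: within the allowance; taken as it is, the barrier at B3LYP-D3(BJ)/def2-SVP misses that at ωB97M-V/def2-TZVP by 5.6 kcal/mol; this step is one of the 36 steps counted.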